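A: Take `C1CC(/[CH:1]=[CH:8]\[O:6][CH2:5][CH:3]=[CH2:9])C1>>C1CC([C@@H:1]([CH2:9][CH:3]=[CH2:5])[CH:8]=[O:6])C1`: C1-C9 has to be made and O6-C5 has to be broken.

B: Where do those atoms stand in the reactant?

A: Read along its chain: C1 is double-bonded to C8, C8 carries O6, O6 carries C5, C5 carries C3, and C3 is double-bonded to C9.

B: So the two ends of that chain are the atoms that meet?

A: Yes, C1 and C9 are its two ends, and O6-C5 is its middle bond.

B: What happens to the two double bonds of the reactant?

A: C1-C8 drops to a single bond, and C3-C9 drops to a single bond.

B: Then where do the double bonds of the product stand?

A: C8-O6 rises to a double bond, and C5-C3 rises to a double bond. C8 is now an aldehyde carbon.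

B: And what has become of the three-carbon unit?

A: It has changed ends: in the reactant it is held through C5, and in the product it is held through C9. The double bond of the product lies at its far end, between C3 and C5.

B: What does C1 hold in the product?

A: C1 holds a hydrogen, the four-membered carbon ring, the aldehyde carbon C8 and C9, which makes four different groups. None of the bonds of that ring is among the ones that change.

B: What shape do the reacting atoms take at the saddle point?

A: In the calculation C1, C8, O6, C5, C3 and C9 form a ring of six atoms there, and the ring is a boat.

B: Energies are electronic, at B3LYP-D3(BJ)/def2-SVP; the barrier is counted from the minimum at the reactant end of the path; each number in a solvent rests on single points at the gas-phase geometries and is set against the gas phase; 0.5 kcal/mol or less counts as about the same.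

A: The calculation finds a barrier of 29.7 kcal/mol in the gas phase.

B: In the conductor-like model acetonitrile lowers the barrier by 1.1 kcal/mol and toluene lowers it by 0.6 kcal/mol.

A: In SMD acetonitrile lowers the barrier by 0.5 kcal/mol and toluene lowers it by 0.1 kcal/mol: both count as about the same as in the gas phase.

B: Between the conductor-like model and SMD the barrier differs most for acetonitrile: by 0.6 kcal/mol, SMD's being the higher.

A: Charges are IAO charges.

B: The labelled atoms as drawn are the alkene carbons C1 and C8 of the reactant, the oxygen O6, and the carbons C5, C3 and C9 of its three-carbon unit; at them C1-C9 forms, O6-C5 breaks, C8-O6 and C5-C3 each rise to a double bond, and C1-C8 and C3-C9 each drop to a single bond.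

A: Signs aside, the labelled atoms bear 0.22 e more charge at the transition state than at the reactant end of the path.

B: In every 100 steps computed alike whose labelled atoms bear over 0.10 e more charge, signs aside, at the transition state, acetonitrile in the conductor-like model lowers the barrier in 64, raises it in 16 and leaves it about the same in 20: this step belongs to the 64 with the lower barrier; in SMD acetonitrile leaves this step's barrier about the same.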